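Notes to self, structures before anything else: `[CH:2]#[N+:6][O-:4].FC(F)[C:9](C(F)(F)F)=[O:7]>>FC(F)[C@:9]1(C(F)(F)F)[O:4][N:6]=[CH:2][O:7]1`. C9, the carbonyl carbon of the ketone `[O:7]=[C:9](C(F)F)C(F)(F)F`, bears a difluoromethyl group and a trifluoromethyl group, and these two groups and O7 are its three neighbours. All five fluorines stand one carbon away from C9, none on C9 itself, and the difluoromethyl carbon also carries one hydrogen. The other partner is the nitrile oxide `[CH:2]#[N+:6][O-:4]`. C2 carries a hydrogen and nothing else besides N6, N6 links C2 to O4, and O4 ends the chain. As drawn, N6 has a formal plus charge and O4 a formal minus charge. The ketone has no formal charges.

The step drawn here, read from left to right, is a 1,3-dipolar cycloaddition of a nitrile oxide to a carbonyl group.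

Now the labels across the arrow. Two bonds form, C2-O7 and O4-C9. So the carbon end of the nitrile oxide goes to the carbonyl oxygen, and its oxygen end goes to the carbonyl carbon. No bond breaks as drawn: every atom on the left is still attached to its old neighbours on the right. O7-C9 drops to a single bond. C2-N6 is drawn triple on the left and double on the right. N6-O4 is drawn single on both sides, and the formal charges on N6 and O4 are gone in the product.

Atom by atom, for later: C2 goes from two neighbours to three, namely its hydrogen, N6 and O7. C9 goes from three neighbours to four, namely the two fluorinated groups, O4 and O7. Reading round the product ring gives C9, O4, N6, C2, O7 and back to C9, with the one double bond of the ring between N6 and C2. Both oxygens now stand on C9, O4 with N6 on its other side and O7 with C2 on its other side. The two fluorinated groups stay on C9, outside the ring, and the hydrogen stays on C2. With four different neighbours, C9 is a stereocentre in the product, drawn with a defined configuration. At the saddle point the reacting atoms C2, N6, O4, C9 and O7 form a ring of five atoms.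

At B3LYP-D3(BJ)/def2-SVP in the gas phase: electronic energies, counted from the complex of the two partners; a bond's progress is the share made of its change in Wiberg bond order between the path's two ends. The barrier comes to 14.7 kcal/mol, the reaction energy to -29.2 kcal/mol. At the saddle point C2-O7 measures 1.98 Å (bond order 0.31) and O4-C9 measures 2.06 Å (bond order 0.32). The 50 steps of its class, computed alike, have a median of 30% for how far the two forming bonds have come at the saddle point, and eight of ten lie between 27% and 31%; here it is 30% on the mean: this step lies at that median. Up to a reaction energy of -28.4 kcal/mol, their median, these steps make up the more downhill half, with saddle points at a median of 29%; the other half at 31%: in this class the bonds have come less far at the saddle points of the more downhill steps; this step is of the more downhill half. Three classes computed alike, in the order of their median reaction energies, each with that median and with the median of how far the bonds have come at its saddle points: 156 steps of the kind a 1,3-dipolar cycloaddition of a nitrile imine to an alkyne: -108.0 kcal/mol, 15%; this step's own class, 50 steps: -28.4 kcal/mol, 30%; 90 steps of the kind a 1,3-shift of a silyl group from nitrogen to oxygen: +4.7 kcal/mol, 50%. A next step of this step's class has 3 points to allow for around the class's median: eight of ten or more of its steps keep within that; less far the more downhill that next step is. This step's reaction energy is better taken from ωB97M-V/def2-TZVP, which on the same geometries gives -36.9 kcal/mol. At ωB97M-V/def2-TZVP the median reaction energy for this step's class would be about -38 kcal/mol in place of -28.4 kcal/mol.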